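Which bonds have to be made and broken in `FC(F)(F)/[CH:8]=[CH:5]/[CH:4]=[CH2:7].c1cncc(C[CH:9]=[O:3])c1>>FC(F)(F)[C@H:8]1[CH:5]=[CH:4][CH2:7][C@@H:9](Cc2cccnc2)[O:3]1`? C7-C9 forms, and C8-O3 forms. Nothing is cut outright. C9-O3 drops to a single bond, as do C7-C4 and C5-C8, while C4-C5 rises to a double bond. The product holds a ring of six atoms, in which O3 links C8, the carbon carrying the trifluoromethyl group, to C9, the carbon carrying the side chain that ends in a pyridine ring.

As drawn, from left to right, this step is a hetero-Diels-Alder reaction of a diene with a heterodienophile.

The saddle point between these two ends is endo, and its reacting atoms form a ring of six atoms. A sceptic stops here and asks what has to be known. How high is that saddle point? Above what zero, in which kind of energy, at which level, in which medium? Does the answer move when the level changes, or when a continuum surrounds the molecules? And where does the path end?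

A barrier means nothing until its terms are fixed, and unless something else is named, barriers are counted from the separated molecules and given in electronic energy, in the gas phase, at ωB97M-V/def2-TZVP//B3LYP-D3(BJ)/def2-SVP. On those terms the calculation arrives at a 24.4 kcal/mol barrier above the separated molecules, in electronic energy at ωB97M-V/def2-TZVP//B3LYP-D3(BJ)/def2-SVP in the gas phase.

Does that number belong to the saddle point alone, or also to the level chosen? The fair test keeps the geometries and changes the level and nothing else. With the saddle point and the minima on both sides kept as optimised at B3LYP-D3(BJ)/def2-SVP, the barrier in electronic energy above the separated molecules in the gas phase comes to 17.5 kcal/mol at B3LYP-D3(BJ)/def2-SVP, 22.8 kcal/mol at M06-2X/6-311+G(d,p), 15.9 kcal/mol at PBE0-D3(BJ)/def2-SVP, 20.9 kcal/mol at ωB97X-D/def2-SVP and 24.4 kcal/mol at ωB97M-V/def2-TZVP.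

How far does each level stand from the one that built the geometries? A shift has a sign as well as a size, and each deserves reading on its own. With B3LYP-D3(BJ)/def2-SVP as the reference, M06-2X/6-311+G(d,p)//B3LYP-D3(BJ)/def2-SVP gives a barrier, counted from the separated molecules, that is 5.3 kcal/mol higher, in electronic energy in the gas phase. Next, with B3LYP-D3(BJ)/def2-SVP as the reference, PBE0-D3(BJ)/def2-SVP//B3LYP-D3(BJ)/def2-SVP gives a barrier, counted from the separated molecules, that is 1.6 kcal/mol lower, in electronic energy in the gas phase. Likewise, with B3LYP-D3(BJ)/def2-SVP as the reference, ωB97X-D/def2-SVP//B3LYP-D3(BJ)/def2-SVP gives a barrier, counted from the separated molecules, that is 3.4 kcal/mol higher, in electronic energy in the gas phase.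

The medium is the last thing to test, with two continuum models for each of two solvents. The barrier, counted from the separated molecules, rises by 2.7 kcal/mol on the way from the gas phase into a conductor-like polarizable continuum model of acetonitrile, at B3LYP-D3(BJ)/def2-SVP, in electronic energy. With the second model of that solvent, the barrier, counted from the separated molecules, rises by 2.5 kcal/mol on the way from the gas phase into the SMD (solvation model based on density) continuum model of acetonitrile, at B3LYP-D3(BJ)/def2-SVP, in electronic energy. Turning to the other solvent, the barrier, counted from the separated molecules, rises by 1.5 kcal/mol on the way from the gas phase into a conductor-like polarizable continuum model of toluene, at B3LYP-D3(BJ)/def2-SVP, in electronic energy. With its second model, the barrier, counted from the separated molecules, rises by 1.9 kcal/mol on the way from the gas phase into the SMD (solvation model based on density) continuum model of toluene, at B3LYP-D3(BJ)/def2-SVP, in electronic energy.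

One question remains: where does the step lead? The step has a -17.3 kcal/mol reaction energy between the minima at the two ends of the path, in electronic energy at B3LYP-D3(BJ)/def2-SVP in the gas phase. The same path shows a -20.1 kcal/mol reaction energy between the minima at the two ends of the path, in electronic energy at ωB97M-V/def2-TZVP//B3LYP-D3(BJ)/def2-SVP in the gas phase.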